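What is actually there to work with? The reaction as drawn is `CCO/[C:2]([C:5](C)=[O:9])=[C:8](\C)[CH3:1]>>CCO/[C:2](=[C:5](\C)[OH:9])[C:8](C)=[CH2:1]`. C2 carries the ethoxy group and is double-bonded to C8, which bears a second methyl group besides C1, the methyl carbon holding H1. C2 is also joined to C5, the carbonyl carbon, which carries a methyl group of its own and the oxygen O9.

As drawn, from left to right, this step is a [1,5] sigmatropic shift of hydrogen from a methyl group, cis to the carbonyl group, to the oxygen of an enone or enal, giving a dienol.

What has to change? The H1-O9 bond forms and the H1-C1 bond breaks. In the drawn product C1-C8 and C2-C5 are double bonds, and C8-C2 and C5-O9 are single bonds.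

The saddle point and the minima on both sides were optimised at B3LYP-D3(BJ)/def2-SVP, and every other level named here is a single point on those geometries. Two things remain open. How high is the saddle point at each level? And what separates reactant and product at each level?

One convention comes ahead of any energy: unless something else is named, an energy here is an electronic energy at B3LYP-D3(BJ)/def2-SVP in the gas phase, and a barrier is counted from the reactant at its lowest located minimum. The starting figure is a 28.8 kcal/mol barrier in electronic energy above the reactant at its lowest located minimum at B3LYP-D3(BJ)/def2-SVP in the gas phase.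

Can that figure be quoted alone? A single point with another basis set yields a 30.1 kcal/mol barrier in electronic energy above the reactant at its lowest located minimum at B3LYP-D3(BJ)/def2-TZVP//B3LYP-D3(BJ)/def2-SVP in the gas phase. The next single point brings a 33.3 kcal/mol barrier in electronic energy above the reactant at its lowest located minimum at B3LYP/6-31G(d)//B3LYP-D3(BJ)/def2-SVP in the gas phase. What do other functionals give? One of them yields a 34.5 kcal/mol barrier in electronic energy above the reactant at its lowest located minimum at M06-2X/6-31G(d)//B3LYP-D3(BJ)/def2-SVP in the gas phase. Another brings a 27.8 kcal/mol barrier in electronic energy above the reactant at its lowest located minimum at PBE0-D3(BJ)/def2-TZVP//B3LYP-D3(BJ)/def2-SVP in the gas phase. The last of the set has a 32.1 kcal/mol barrier in electronic energy above the reactant at its lowest located minimum at ωB97X-D/def2-TZVP//B3LYP-D3(BJ)/def2-SVP in the gas phase.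

Now the other end of the path. The level of the geometry has a reaction energy in electronic energy between the reactant and the product, each at its lowest located minimum at B3LYP-D3(BJ)/def2-SVP in the gas phase that comes to 14.0 kcal/mol. Beside it stands a reaction energy in electronic energy between the reactant and the product, each at its lowest located minimum at B3LYP-D3(BJ)/def2-TZVP//B3LYP-D3(BJ)/def2-SVP in the gas phase that comes to 13.4 kcal/mol. Then comes a reaction energy in electronic energy between the reactant and the product, each at its lowest located minimum at B3LYP/6-31G(d)//B3LYP-D3(BJ)/def2-SVP in the gas phase that comes to 18.9 kcal/mol. Next there is a reaction energy in electronic energy between the reactant and the product, each at its lowest located minimum at M06-2X/6-31G(d)//B3LYP-D3(BJ)/def2-SVP in the gas phase that comes to 16.3 kcal/mol. The list continues with a reaction energy in electronic energy between the reactant and the product, each at its lowest located minimum at PBE0-D3(BJ)/def2-TZVP//B3LYP-D3(BJ)/def2-SVP in the gas phase that comes to 12.7 kcal/mol. It closes with a reaction energy in electronic energy between the reactant and the product, each at its lowest located minimum at ωB97X-D/def2-TZVP//B3LYP-D3(BJ)/def2-SVP in the gas phase that comes to 14.0 kcal/mol.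

A sceptic still wants each barrier set against the level of the geometry: how large is each gap, and in which direction? Going from B3LYP-D3(BJ)/def2-SVP to B3LYP-D3(BJ)/def2-TZVP//B3LYP-D3(BJ)/def2-SVP, in electronic energy in the gas phase, raises the barrier, counted from the reactant at its lowest located minimum, by 1.3 kcal/mol. Next, going from B3LYP-D3(BJ)/def2-SVP to B3LYP/6-31G(d)//B3LYP-D3(BJ)/def2-SVP, in electronic energy in the gas phase, raises the barrier, counted from the reactant at its lowest located minimum, by 4.5 kcal/mol. For the following level, going from B3LYP-D3(BJ)/def2-SVP to M06-2X/6-31G(d)//B3LYP-D3(BJ)/def2-SVP, in electronic energy in the gas phase, raises the barrier, counted from the reactant at its lowest located minimum, by 5.7 kcal/mol. Then, going from B3LYP-D3(BJ)/def2-SVP to PBE0-D3(BJ)/def2-TZVP//B3LYP-D3(BJ)/def2-SVP, in electronic energy in the gas phase, moves the barrier, counted from the reactant at its lowest located minimum, by 1.0 kcal/mol, which counts as about the same. Finally, going from B3LYP-D3(BJ)/def2-SVP to ωB97X-D/def2-TZVP//B3LYP-D3(BJ)/def2-SVP, in electronic energy in the gas phase, raises the barrier, counted from the reactant at its lowest located minimum, by 3.3 kcal/mol.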